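Study note on one step, for rereading later. The forecaster saw the structures, the bonds that change, the level, the medium and what was asked, and it saw no number of the calculation. The step as it saw it: `N1(/[CH:5]=[C:9](\Cc2ccc(/C(=N\[H])N)cc2)[O:7][CH2:1][CH:6]=[CH2:2])C([C@@H](NS(c2ccc3c(c2)CCO3)(=O)=O)CCc2ccccc21)=O>>C(=N\[H])(/N)c1ccc(cc1)C[C:9]([C@H:5](N1c2ccccc2CC[C@@H](C1=O)NS(=O)(c1ccc2c(CCO2)c1)=O)[CH2:2][CH:6]=[CH2:1])=[O:7]`. As drawn, the step is a Claisen shift of an allyl enol ether.

In the reactant O7 links C1 of the allyl group to C9, and C9 is double-bonded to C5. C5 carries the lactam nitrogen, and C9 carries the benzyl group with the amidine on its ring. In the product C2 and C5 are bonded, while C1 and O7 are not. C9-C5 drops to a single bond and O7-C9 becomes a double bond. C2-C6 becomes single and C6-C1 turns into a double bond.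

The forecaster reasoned from the barrier of the unsubstituted parent system in the gas phase. The benzyl group on C9 should stabilise the developing carbonyl-like character a little, and that should lower the barrier slightly. The forecaster judged the lactam nitrogen on C5 a weak donor because its lone pair would be shared with the amide carbonyl. Donation into the enol ether fragment should help the bond-breaking side modestly. The new tertiary centre at C5 should offset part of that gain. Polar contacts between the amidine, sulfonamide and lactam groups could stabilise the reactant minimum in the gas phase, and that would slightly raise the barrier measured from it. The forecaster concluded that these effects would give a net lowering below the parent value. The forecaster expected a stretched C1-O7 at the saddle. It expected C2-C5 to remain long there, and it reasoned that the groups at C5 would keep that bond from being any shorter.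

For the energies, the measure is gas-phase electronic energy, from the minimum on the reactant side. Both geometries and energies rest on OrbMol v2, a neural network potential.

The reactant faces a barrier of 32.3 kcal/mol. The blind guess of 27.0 kcal/mol for the barrier was 5.3 kcal/mol too low. The step as a whole has a reaction energy of -15.6 kcal/mol, between the two end minima. The barrier rests on a single initial conformer.

On to the bonds: GFN2-xTB provided the bond orders, of Wiberg's kind. The saddle point shows a C9-C5 bond order of 1.41 at the saddle and an O7-C9 bond order of 1.41. On the allyl side it has a C6-C1 bond order of 1.41 and a C2-C6 bond order of 1.54. At the bonds that form and break, the same geometry has a C2-C5 bond order of 0.29 and a C1-O7 bond order of 0.38.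

The carbon-oxygen bond comes next, with C1-O7 at 1.43 Å at the path's start and a C1-O7 distance of 1.97 Å in the transition state. The forecast of 2.00 Å for C1-O7 proved 0.03 Å too long. The bond that forms shows C2-C5 at 1.54 Å at the path's product end and a C2-C5 distance of 2.29 Å at the transition state. The forecast of 2.30 Å for C2-C5 came out 0.01 Å too long. The potential approximates ωB97M-V in def2-TZVPD. To match DFT on steps of this kind, the energy of the saddle point was lowered by three tenths of a kcal/mol.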